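What happens in `N/[CH:7]=[C:6](/O)[N:3](N)[CH:5]=O>>N[CH:7]([CH:5]=O)/[C:6](O)=[N:3]/N`, and how high is the barrier of this step?

Begin with what sits at the reacting atoms in the reactant, `N/[CH:7]=[C:6](/O)[N:3](N)[CH:5]=O`. N3 has three neighbours: the nitrogen of an amino group, C6, and C5, the carbon of a formyl group. C6 bears a hydroxyl group and is joined by a double bond to C7, which bears an amino group and one hydrogen. C6 stands between N3 and C7, and each of these two atoms carries an amino group.

Steps of two public data sets, computed anew, with the same pattern of forming, breaking and order-changing bonds between the same elements make up its class.

The product is `N[CH:7]([CH:5]=O)/[C:6](O)=[N:3]/N`, an isomer of the reactant, and as drawn neither molecule holds a ring. Set the two drawings side by side. The formyl group has left N3 and stands on C7; its hydrogen and its oxygen stay on C5. One bond forms and one breaks. C7-C5 forms, a new carbon-carbon bond. C5-N3 breaks. Two further bonds change their order. C6-N3 rises to a double bond. C7-C6 drops to a single bond. No hydrogen changes its place in this step, the hydroxyl group stays on C6, and the amino groups stay on N3 and C7. New in the product are the four single bonds at C7, to its amino group, its hydrogen, C6 and C5, while N3 now holds its amino group and a double bond to C6. At the saddle point the reacting atoms C7, C6, N3 and C5 form a ring of four atoms.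

On geometries from B3LYP-D3(BJ)/def2-SVP throughout: electronic energies in the gas phase, with barriers from the minimum at the reactant end of the path. This step's barrier reads 44.8 kcal/mol at M06-2X/def2-TZVP and 42.9 kcal/mol at ωB97M-V/def2-TZVP, a move by -1.9 kcal/mol. Of its class 196 steps are computed alike: for them that move has a median of -1.6 kcal/mol, and eight of ten lie between -2.2 kcal/mol and 0.0 kcal/mol: this step lies inside that span. What to allow for on a next step of this class computed alike: 1.6 kcal/mol around the barrier at M06-2X/def2-TZVP with the class's median added, as in eight of ten or more of these steps. This step's own sum, 43.2 kcal/mol, misses its barrier at ωB97M-V/def2-TZVP by 0.3 kcal/mol: within the allowance; without the median added the miss is 1.9 kcal/mol; this step is one of the 196 steps counted.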